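Which groups sit at the reacting atoms of `C[C:1](=O)[C@:3](C)(N)[CH2:7][OH:8]>>C[C:3](N)=[CH2:7].C[C:1](=O)[OH:8]`? The reactant is a ketone that also carries an amino group and a hydroxyl group. C3, its stereocentre, bears a methyl group and the amino group and is bonded to two other reacting atoms: C1, the carbonyl carbon with its own methyl group, and C7, a methylene carbon that holds the hydroxyl oxygen O8.

Sorted by what happens to the bonds, this step stands with steps that start from one molecule, from two public data sets, recomputed alike, in which likewise a carbon-oxygen bond forms, a carbon-carbon bond breaks, a carbon-oxygen bond breaks and a carbon-carbon single bond becomes a double bond. For the class it counts which bonds change and which of them share an atom, nothing else in the molecule; no member has more than 10 non-hydrogen atoms.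

Which bonds change between these atoms? C3-C1 breaks, and C7-O8 breaks as well. The hydroxyl oxygen O8 passes to the carbonyl carbon through the new bond C1-O8, and C3-C7 rises to a double bond. At the saddle point C1, C3, C7 and O8 form a ring of four atoms.

What is new in the products? One molecule gives two. In the enamine `[CH2:7]=[C:3](C)N`, C3 bears the methyl group and the amino group and is doubly bonded to C7, now a methylene end, and the stereocentre at C3 is gone. In acetic acid `C[C:1](=O)[OH:8]`, C1 bears its methyl group, the carbonyl oxygen and the hydroxyl group of O8.

The geometries come from B3LYP-D3(BJ)/def2-SVP; the barriers, electronic energies in the gas phase, count from the minimum at the reactant end of the path.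

Between B3LYP-D3(BJ)/def2-SVP and ωB97M-V/def2-TZVP this step's barrier moves by +4.1 kcal/mol: from 63.9 kcal/mol to 68.0 kcal/mol. The 343 steps of its class computed alike show +3.6 kcal/mol in the median for that change, eight of ten between +0.9 kcal/mol and +6.6 kcal/mol: this step lies inside that span. Take the barrier at B3LYP-D3(BJ)/def2-SVP of a next step computed alike and add the median of its class; the barrier at ωB97M-V/def2-TZVP should lie within 3.0 kcal/mol of that: of the steps counted, eight of ten or more bear that out. 4.1 kcal/mol is this step's miss with nothing added, 0.5 kcal/mol its miss with the median added (63.9 kcal/mol gives 67.5 kcal/mol, against 68.0 kcal/mol at ωB97M-V/def2-TZVP); the second is within the allowance. This step is itself among the 343 steps counted.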